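The groups at and beside the reacting atoms can be read off the reaction as drawn: `O=c1o[cH:5][c:4](-c2ccccc2)[cH:2][cH:9]1.[CH:3]#[CH:1]>>O=C1O[C@H:5]2[C:4](c3ccccc3)=[CH:2][C@@H:9]1[CH:3]=[CH:1]2`. As drawn, from left to right, this step is a Diels-Alder reaction of a 2-pyrone with an alkyne. The pyrone `O=c1o[cH:5][c:4](-c2ccccc2)[cH:2][cH:9]1` is a six-membered ring that holds one ring oxygen, with a carbonyl carbon bonded to that oxygen, and it carries a phenyl group on C4. Its reacting carbons are C5 and C9, each bearing one hydrogen. C5 is bonded to the ring oxygen on one side and to the phenyl-bearing C4 on the other. C9 is bonded to the carbonyl carbon on one side and to C2, which bears a hydrogen, on the other. The alkyne `[CH:3]#[CH:1]` is ethyne: C1 and C3 share a triple bond, and each bears one hydrogen and no substituent. Two bonds form: C9-C3 joins the carbon beside the carbonyl group to one alkyne carbon, and C5-C1 joins the carbon beside the ring oxygen to the other. With the pyrone written in alternating single and double bonds, C4-C5 and C9-C2 are its double bonds, and each drops to a single bond. C2-C4 rises to a double bond. C3-C1 is a double bond in the product. The product `O=C1O[C@@H:5]2[CH:1]=[CH:3][C@H:9]1[CH:2]=[C:4]2c1ccccc1` is bicyclic, with C5 and C9 as bridgeheads linked by three two-atom bridges: C4-C2 with its phenyl group, C3-C1, and the oxygen and carbonyl carbon of the lactone. Every barrier here is an electronic energy at B3LYP-D3(BJ)/def2-SVP; the structures are the gas-phase ones throughout, and a solvent model is laid on them in single-point calculations; every barrier is taken from the separated molecules. This step has a barrier of 17.6 kcal/mol in the gas phase and one of 18.4 kcal/mol in a conductor-like polarizable continuum model of acetonitrile: the change of medium shifts the barrier by +0.8 kcal/mol. Across the 389 steps counted in this class, the barrier shifts by a median of +1.3 kcal/mol, in eight of ten steps by +0.4 kcal/mol to +2.2 kcal/mol; this step is one of the counted; it lies within that span. When a further step of the class is taken up, to get the barrier in the conductor-like model of acetonitrile, add 1.3 kcal/mol to the one in the gas phase, plus or minus 0.9 kcal/mol (so far does the span reach from its median); the margin takes up the spread of the shift: how near a continuum model comes to a real solvent is another matter; the margin of this class is larger than half of its median shift (0.9 kcal/mol against 1.3 kcal/mol): in eight of ten counted steps the barrier shifts the same way, by +0.4 kcal/mol at one end and +2.2 kcal/mol at the other. With this step's own numbers the rule reads 17.6 kcal/mol plus 1.3 kcal/mol, or 18.9 kcal/mol, while the conductor-like model of acetonitrile gives 18.4 kcal/mol, a distance of 0.5 kcal/mol, inside the margin; the barrier in the gas phase, left as it is, lies 0.8 kcal/mol from the value computed in the conductor-like model of acetonitrile.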